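`[N-:4]=[N+:3]=[O:5].N#CCOC(=O)[CH:8]=[CH2:1]`

Let us write the bonds on the board as the atoms are labelled. Two bonds have to be made: O5-C8 forms, and N4-C1 forms. No bond of the drawn structures is cut outright. C8-C1, drawn double in the alkene, drops to a single bond in the product. On the other partner the drawn charges on N4 and N3 are gone in the product, where N3 and N4 share a double bond and O5 is tied to N3 by a single line.

The two partners are `[N-:4]=[N+:3]=[O:5]`, three atoms in a row, and `N#CCOC(=O)[CH:8]=[CH2:1]`, an acrylate whose ester oxygen carries a methylene group with a cyano group on it. C8 is the alkene carbon that bears the ester group, and C1 is the methylene end. In the product `N#CCOC(=O)[C@@H:8]1[O:5][N:3]=[N:4][CH2:1]1` we count the ring as drawn: C8, O5, N3, N4, C1, five members. The oxygen end of the triatomic partner is joined to the carbon with the ester, and the nitrogen end to the methylene carbon.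

What do we want to know as we walk from one side of the board to the other? Where on the path does the transition state lie? How high is it? Do the bonds change in one go or in separate episodes? And which of the two new bonds has come further at the top?

Two conventions, then we walk. For the bonds, charges are IAO charges and bond orders are Wiberg bond orders in the IAO basis. For the energies, unless something else is named, an energy here is an electronic energy at B3LYP-D3(BJ)/def2-SVP in the gas phase, and a barrier is counted from the complex of the two partners.

We begin at the reactant end and look at the two gaps that must close, the one between oxygen and the ester-bearing carbon and the one between nitrogen and the methylene carbon. In the calculation, 3% into the stretch of the path in which the bonds change, the electronic energy at B3LYP-D3(BJ)/def2-SVP in the gas phase stands at 13.6 kcal/mol above the complex of the two partners; O5-C8 is 2.50 Å long (bond order 0.04), N4-C1 is 2.41 Å long (0.07).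

Now the top of the path. On its position, the transition state lies at 49% of the stretch of the path in which the bonds change, and judged by how far the bond changes have come, the transition state is central. There the reacting atoms form a ring of five atoms, and the acrylate is s-cis. We look at the same two gaps at that place: 49% into the stretch of the path in which the bonds change, the electronic energy at B3LYP-D3(BJ)/def2-SVP in the gas phase stands at 29.2 kcal/mol above the complex of the two partners; O5-C8 is 2.11 Å long (bond order 0.32), N4-C1 is 1.90 Å long (0.51). On the question of the two new bonds, at the transition state, N4-C1 is further along than O5-C8. Each bond also has its own midpoint on the path: N4-C1 is half changed at 48% of the stretch of the path in which the bonds change, while O5-C8 is half changed at 62% of that stretch. As for episodes, along the path the bonds change in one stage.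

How high is the climb, then? The computed path has a 29.2 kcal/mol barrier in electronic energy above the complex of the two partners at B3LYP-D3(BJ)/def2-SVP in the gas phase. A single-point energy on the same geometries yields a 33.2 kcal/mol barrier in electronic energy above the complex of the two partners at ωB97M-V/def2-TZVP//B3LYP-D3(BJ)/def2-SVP in the gas phase.

What remains is the product end, where we ask what lengths the two contacts have reached in the ring and where the energy stands. At that end of the computed path, 99% into the stretch of the path in which the bonds change, the electronic energy at B3LYP-D3(BJ)/def2-SVP in the gas phase stands at 6.0 kcal/mol above the complex of the two partners; O5-C8 is 1.55 Å long (bond order 0.85), N4-C1 is 1.50 Å long (0.96).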